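`Br/[CH:7]=[CH:3]/[CH:4]=[CH2:8].O=C/[CH:1]=[CH:9]/C(F)(F)F`

What happens to the barrier of this ring closure if the trifluoromethyl group on C9 of the aldehyde partner is swapped for a methoxy group?

Good question, and we can begin with nothing but the drawings. Both reactions use the same diene, `[CH2:8]=[CH:4]/[CH:3]=[CH:7]/Br`. Its bromine sits on the terminal carbon C7, and its other terminal carbon, C8, is a methylene end. The trifluoromethyl member has `O=C/[CH:1]=[CH:9]/C(F)(F)F` as its partner, and the methoxy member has `CO/[CH:9]=[CH:1]/C=O`. In each partner the aldehyde group sits on C1 and the varied group sits on C9, and these two carbons share the double bond. Now look at what must happen. Two bonds form, C8-C1 and C7-C9, and a ring of six atoms closes, as drawn in `O=C[C@@H:1]1[CH2:8][CH:4]=[CH:3][C@@H:7](Br)[C@H:9]1C(F)(F)F`. C8-C4 drops to a single bond, C3-C7 drops to a single bond, C1-C9 drops to a single bond, and C4-C3 rises to a double bond. The varied group stands directly on C9, an atom that gains a bond in this step.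

What could one say before any calculation? The forecaster reasoned that the methoxy group would donate its lone pair into the conjugated aldehyde system. That donation would raise the empty orbital and, the forecaster thought, would push electron density onto C9 itself, though this last point is probably mistaken, since the density goes to C1 and the aldehyde oxygen. The trifluoromethyl group should do the opposite and should lower that orbital further by inductive withdrawal. The forecaster expected the trifluoromethyl member to have the lower barrier, and it also guessed the size of the gap.

What follows is electronic energy at ωB97M-V/def2-TZVP on geometries from B3LYP-D3(BJ)/def2-SVP in the gas phase wherever nothing else is named, with each barrier counted from the separated molecules. The blind forecast that the trifluoromethyl member would have the lower barrier holds: the barrier in electronic energy above the separated molecules at ωB97M-V/def2-TZVP//B3LYP-D3(BJ)/def2-SVP in the gas phase for the methoxy member, 25.3 kcal/mol, is higher than that for the trifluoromethyl member, 16.9 kcal/mol. On the size of the gap, the blind forecast of 3.0 kcal/mol for the gap by which the trifluoromethyl member would lie below the other, both barriers taken in electronic energy above the separated molecules at ωB97M-V/def2-TZVP//B3LYP-D3(BJ)/def2-SVP in the gas phase, came out 5.4 kcal/mol too small. From one member to the other, the calculation says that the barrier in electronic energy above the separated molecules at ωB97M-V/def2-TZVP//B3LYP-D3(BJ)/def2-SVP in the gas phase of the methoxy member lies 8.4 kcal/mol above that of the trifluoromethyl member. The barriers have a second reading too: the barrier in electronic energy above the separated molecules at B3LYP-D3(BJ)/def2-SVP in the gas phase for the methoxy member, 18.9 kcal/mol, is higher than that for the trifluoromethyl member, 9.3 kcal/mol.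

Let us now look at the two transition states, one bond at a time. A word on terms: by bond order is meant the Wiberg bond order in the IAO basis, at B3LYP-D3(BJ)/def2-SVP. The varied group stands on C9. Take C7-C9 to begin with, the new bond at that very carbon. How long is it in each member? C7-C9 at the transition state of the trifluoromethyl member, 2.14 Å, is longer than that bond at the transition state of the methoxy member, 2.10 Å. And how far has it come? The share of its change in bond order that C7-C9 has made at the transition state of the trifluoromethyl member, 41%, and that at the transition state of the methoxy member, 45%, are about the same.

Now go to the other carbon of the partner, where C8-C1 forms at the atom bearing the aldehyde group. What is its distance in each member? C8-C1 at the transition state of the methoxy member, 2.27 Å, is shorter than that bond at the transition state of the trifluoromethyl member, 2.38 Å. What share of its change has it made? The share of its change in bond order that C8-C1 has made at the transition state of the methoxy member, 37%, is larger than that at the transition state of the trifluoromethyl member, 29%.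

Next, hold the two bonds of each member side by side. C8-C1 at the transition state of the trifluoromethyl member, 2.38 Å, is longer than C7-C9, 2.14 Å, and C7-C9 at the transition state of the methoxy member, 2.10 Å, is shorter than C8-C1, 2.27 Å. Where does each transition state sit on the path? The transition state of the trifluoromethyl member is early, and the transition state of the methoxy member is central.

The calculation also takes us to the end of the step, where the reaction energy in electronic energy between the separate, relaxed molecules of the two sides at ωB97M-V/def2-TZVP//B3LYP-D3(BJ)/def2-SVP in the gas phase for the trifluoromethyl member, -47.4 kcal/mol, is lower than that for the methoxy member, -39.8 kcal/mol.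

And the C8-C1 distance at the transition state: does it go along with the barrier in this pair?

In this pair the lower barrier in electronic energy above the separated molecules at ωB97M-V/def2-TZVP//B3LYP-D3(BJ)/def2-SVP in the gas phase goes with the longer C8-C1 distance at the transition state.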